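The one bond that has to be made in `C[N+:4]([C-:1](c1cccc(C(F)(F)F)c1)[CH:9]=[CH2:8])=[CH2:6]>>C[N:4]1[C:1](c2cccc(C(F)(F)F)c2)=[CH:9][CH2:8][CH2:6]1` is C6-C8, and the set of bonds that have to break is empty. As drawn, from left to right, this step is a 1,5-electrocyclisation of a C-vinyl azomethine ylide. The reactant is neutral overall and carries two formal charges, a plus on N4 and a minus on C1. N4 has three partners: a methyl group, C1 through a single bond, and C6 through a double bond. C6 is a methylene end, with two hydrogens as its only other substituents. C1 also has three partners: N4, C9, and a phenyl ring with a trifluoromethyl group in the meta position. C9 bears one hydrogen and is double-bonded to C8, the second methylene end. The open chain C6, N4, C1, C9, C8 has five atoms, with C6 and C8 as its two termini. With the new bond C6-C8 in place, these five atoms make up a five-membered ring. N4-C6 drops to a single bond. C9-C8 also drops to a single bond. C1-C9 rises to a double bond. The product is a cyclic enamine with N4 bonded to C1, and both formal charges of the reactant are gone. A barrier is counted from the reactant at its lowest located minimum; the structures are the gas-phase ones throughout, and a solvent model is laid on them in single-point calculations; the level is B3LYP-D3(BJ)/def2-SVP throughout, and the kind of energy is electronic. This step has a barrier of 11.0 kcal/mol in a conductor-like polarizable continuum model of acetonitrile and one of 10.5 kcal/mol in the SMD (solvation model based on density) continuum model of acetonitrile; that makes a shift of -0.5 kcal/mol. Across the 169 steps counted in this class, this change of model moves the barrier by -0.5 kcal/mol in the median; -0.6 kcal/mol to -0.3 kcal/mol covers eight of ten steps; this step is one of the counted; it lies within that span. With a further step of the class in view, take 0.5 kcal/mol off its barrier in the conductor-like model of acetonitrile to estimate the one in the SMD model of acetonitrile; the margin that goes with the estimate is 0.2 kcal/mol, the farthest that the span runs from its median; the margin speaks of the shift alone and leaves open whether either model is right. Put to this step, the rule gives 11.0 kcal/mol less 0.5 kcal/mol, or 10.5 kcal/mol: to the tenth the barrier computed in the SMD model of acetonitrile; with nothing taken off the gap would be 0.5 kcal/mol.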